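A forecaster working blind had the structures, the bonds that change, the level, the medium and what was asked, and it saw no number of the calculation. The reaction as drawn is `[C@H:7]1([O:8][C:2](=[O:3])C)[C@@H](O)[C@](c2cc(OC)ccc2)(CO)N[CH2:4]1>>COc1cccc([C@]2(N[CH:4]=[CH:7][C@H]2O)CO)c1.C[C:2]([OH:3])=[O:8]`. Read left to right, the step is a loss of acetic acid from an acetate. The reactant carries a five-membered ring that holds one nitrogen. C7 of that ring bears the acetate through O8, and its neighbour C4 is the ring methylene bonded to the nitrogen. The carbonyl oxygen of the acetate is O3. Across the reaction, O3-H4 forms, and C4-H4 and C7-O8 break. C4-C7 rises to a double bond, O8-C2 becomes double and C2-O3 drops to a single bond.

The forecaster reasoned that no base or acid would be there to help in the gas phase. The forecaster pictured C7-O8 stretching well ahead of the proton transfer. It reasoned that C7 would carry partial cationic character. It pictured the acetate behaving like a departing carboxylate that pulls on the proton. The forecaster thought the secondary ring carbon C7 would favour this step over a primary ester. It expected one hydrogen on C4 to lie on the same face as the acetate, and it thought the ring would suit removal from that face. The ring nitrogen should help modestly, because its lone pair should weaken the neighbouring carbon-hydrogen bond and the new double bond would gain enamine conjugation. The hydroxyl group next to C7 should work the other way, since its inductive pull would disfavour positive charge at C7. The forecaster thought a weak contact between that hydroxyl group and the departing acetate could offset part of this. It reasoned that internal contacts of this kind in the reactant might be partly lost at the transition state and would raise the barrier slightly. It expected a barrier slightly below that of a simple secondary acetate, along with a stretched C7-O8 and a forming O3-H4 in the transition structure.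

Both geometries and energies stem from OrbMol v2, which is a neural network potential. The potential was fitted to ωB97M-V/def2-TZVPD. A small network taught on like steps at the potential's target DFT level adjusted the electronic energies and left the geometries unchanged. Throughout, numbers mean gas-phase free energy (Grimme's treatment of low modes, at 298 K and 1 atm), measured from the path's first minimum. The balance of the step is a reaction energy of -5.0 kcal/mol, between the minima at either end, where the products lie together as one complex. Its height comes out as a 42.5 kcal/mol barrier. The blind forecast of 43.0 kcal/mol for the barrier proved 0.5 kcal/mol too high. The barrier comes from one initial conformer.

The bonds at the saddle point are the next question, and Wiberg bond orders come from GFN2-xTB. The carbon framework and the acetate group show a bond order of 1.38 for C4-C7 in the transition structure, a bond order of 1.46 for O8-C2 and a bond order of 1.43 for C2-O3. For the bond between the acetate and the ring, the reactant has C7-O8 of length 1.44 Å at the start of the path. The calculation gives a bond order of 0.26 for C7-O8 at the transition state and C7-O8 measuring 2.08 Å at the saddle. The guess of 2.15 Å for C7-O8 turned out 0.07 Å too long.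

For the bond that H4 gives up, the reactant has C4-H4 measuring 1.09 Å in the path's first minimum. Alongside stand a bond order of 0.47 for C4-H4 in the transition structure and C4-H4 measuring 1.29 Å at the transition state. The acid among the products has an O3-H4 separation of 1.00 Å at the end of the path. Set beside that are a bond order of 0.32 for O3-H4 at the saddle and O3-H4 measuring 1.36 Å at the saddle. The forecast of 1.26 Å for O3-H4 ended up 0.10 Å too short. Not drawn is a hydrogen bond at the end, from the former H4 to a nitrogen. A hydrogen bond that is not drawn joins a hydroxyl hydrogen to O8 at all three points. Thermal terms stem from the potential without the correction.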